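What went through the forecaster's mind on first seeing these structures? Here they are, left side to right side: `C[N@H+:8](c1ccc(Br)cc1)[BH3-:7].O=[C:1]=[O:9]>>C[N:8](c1ccc(Br)cc1)[BH2:7].O=[CH:1][OH:9]`. The forecaster pictured H7 leaving B7 for C1 and H8 leaving N8 for O9 in one cyclic arrangement.

The step drawn here, read from left to right, is a transfer of two hydrogens from an amine borane to carbon dioxide. Partner A is `[BH3-:7][N@H+:8](C)c1ccc(Br)cc1`, which bears B7, H8, H7 and N8, and partner B is `O=[C:1]=[O:9]`, which bears C1 and O9. Read the drawing with me for a moment. On the left, N8 carries a methyl group, a para-bromophenyl ring, H8 and B7, and B7 carries H7. Nitrogen has a formal positive charge there and boron a formal negative one. On the right, both atoms are neutral as drawn, B7 is still joined to N8, the former H7 sits on C1 and the former H8 sits on O9. So you can count two bonds that form, H8-O9 and H7-C1, and two that break, H8-N8 and B7-H7.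

How hard should this be, if all you have is the drawing? The forecaster reasoned that the hydride end would be the demanding part. It reasoned that carbon dioxide would be a weak electrophile at carbon. The proton end was thought to be easier. The forecaster argued that the bromine on the ring would make H8 more acidic, and that it would also make B7 less hydridic. It expected the barrier above the complex to depend on the geometry of the cycle and on the bending of carbon dioxide out of its linear shape. The forecaster guessed a single figure for that barrier. What about the bonds at the saddle point? B7-H7 should be stretched beyond its normal length. H8-N8 should be lengthened to a lesser degree. The forecaster judged the transition state to be central after weighing the two ends against each other.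

Now open the calculation and take the bonds one at a time. Start at nitrogen, where the proton sits. The optimised structures have H8-N8 measuring 1.02 Å at the reactant end of the path and H8-N8 measuring 1.24 Å at the transition state. The forecast of 1.20 Å for H8-N8 came out 0.04 Å too short, which counts as a hit.

Move across to boron. Here the calculation has B7-H7 measuring 1.23 Å at the reactant end of the path and B7-H7 measuring 1.53 Å at the transition state. The forecast of 1.40 Å for B7-H7 came out 0.13 Å too short.

And the atoms that receive? At O9 the path runs through H8-O9 measuring 1.25 Å and ends with H8-O9 measuring 0.97 Å at the product end of the path. At C1 it runs through H7-C1 measuring 1.24 Å at the transition state and ends with H7-C1 measuring 1.12 Å at the product end of the path.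

Which atoms travel in the motion across the saddle? The saddle point carries a single imaginary frequency of 1115i cm-1. H8-N8 makes up 44% of the stretching of the four forming and breaking bonds in the imaginary mode, and H8-O9 makes up 45% of the stretching of the four forming and breaking bonds in the imaginary mode. For the other two bonds, B7-H7 makes up 5% of the stretching of the four forming and breaking bonds in the imaginary mode, and H7-C1 makes up 6% of the stretching of the four forming and breaking bonds in the imaginary mode. How many stages are there? The path has a single stage.

Next you need a second way of looking at the same bonds. Charges are IAO charges and bond orders are Wiberg bond orders in the IAO basis, at B3LYP-D3(BJ)/def2-SVP. Where has the electron density gone? Partner A has given up 0.37 e of charge at the transition state, and partner B has taken up 0.37 e of charge at the transition state. Look at one atom on each side. Boron goes from -0.35 e on B7 at the reactant end of the path to -0.08 e on B7 at the transition state. The carbon goes from 0.70 e on C1 at the reactant end of the path to 0.50 e on C1 at the transition state.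

Now the bond orders themselves. The bond order of H8-N8 at the transition state, 0.46, is larger than that of B7-H7, 0.33, and the bond order of H7-C1 at the transition state, 0.59, is larger than that of H8-O9, 0.40. How far has each bond come? H8-N8 has covered 47% of the way to its product bond order at the transition state, and B7-H7 has covered 66% of the way to its product bond order. On the receiving side, H8-O9 has covered 47% of the way to its product bond order, and H7-C1 has covered 66% of the way to its product bond order. For the whole set, the four forming and breaking bonds have made 57% of their change in bond order on average. The blind forecast that the transition state would be central holds: this is a central transition state.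

That leaves the energies. Unless something else is named, barriers are counted from the complex of the two partners and given in free energy (harmonic, 1 M), in the gas phase, at PBE0-D3(BJ)/def2-TZVP//B3LYP-D3(BJ)/def2-SVP. What does it cost to bring both partners into the shape of the saddle? The electronic distortion energy of partner A at B3LYP-D3(BJ)/def2-SVP in the gas phase, 44.0 kcal/mol, is larger than that of partner B, 40.7 kcal/mol. Against that stands an electronic interaction energy of -69.5 kcal/mol between the two distorted partners at the transition state at B3LYP-D3(BJ)/def2-SVP in the gas phase. For the step from end to end, the calculation has a 2.6 kcal/mol reaction energy at PBE0-D3(BJ)/def2-TZVP//B3LYP-D3(BJ)/def2-SVP in the gas phase, in free energy (harmonic, 1 M), between the minima at the two ends of the path. So how high is the pass? The barrier in free energy (harmonic, 1 M) above the complex of the two partners in the gas phase, always with the saddle point and the minima on both sides as optimised at B3LYP-D3(BJ)/def2-SVP, comes to 22.0 kcal/mol at B3LYP-D3(BJ)/def2-SVP, 24.3 kcal/mol at B3LYP-D3(BJ)/6-31G(d), 20.0 kcal/mol at PBE0-D3(BJ)/def2-SVP, 27.8 kcal/mol at ωB97M-V/def2-TZVP and 22.0 kcal/mol at PBE0-D3(BJ)/def2-TZVP. The blind forecast of 30.0 kcal/mol for the barrier in free energy (harmonic, 1 M) above the complex of the two partners at PBE0-D3(BJ)/def2-TZVP//B3LYP-D3(BJ)/def2-SVP in the gas phase came out 8.0 kcal/mol too high.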